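Let us put both partners on the board and read them as drawn. One is ethene, `[CH2:5]=[CH2:9]`, two methylene ends, C5 and C9, joined by a double bond and carrying nothing else. The other is `NC(=O)[CH:8](N)[OH:7]`. Its carbon C8 holds four different things: the hydrogen H8, an amino group, a primary amide group through the amide carbon, and the hydroxyl oxygen O7, which in turn carries H7. The two hydrogens that interest us sit on neighbouring atoms, H8 on C8 and H7 on O7.

On the product side we have `[CH3:9][CH3:5]` and `NC(=O)[C:8](N)=[O:7]`. Both hydrogens have left the second partner and ended up on the ethene carbons. Reading the labels, C5-H8 forms and C9-H7 forms, while H8-C8 breaks and H7-O7 breaks. Between C8 and O7, the bond C8-O7 rises to a double bond, and in the ethene C9-C5 drops to a single bond. If we trace the atoms involved, C5, H8, C8, O7, H7, C9 and back to C5, the reacting atoms form a ring of six at the transition state.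

That leaves us with questions. Where do the atoms stand at the start of the stretch in which the bonds change, and what is the energy there? Where on that stretch does the transition state lie, and how high is it? And do the two bonds that release the hydrogens, one from carbon and one from oxygen, change one after the other or not?

Two conventions before any number goes up. For the energies, barriers are counted from the complex of the two partners; unless something else is named they are given in electronic energy, in the gas phase, at B3LYP-D3(BJ)/def2-SVP. For the bonds, bond orders are Wiberg bond orders in the IAO basis.

We begin at the reactant end, and what we want to look at is the distance from each hydrogen to its ethene carbon, next to the two bonds that still hold the hydrogens. In the calculation, 1% into the stretch of the path in which the bonds change, the electronic energy at B3LYP-D3(BJ)/def2-SVP in the gas phase stands at 11.4 kcal/mol above the complex of the two partners; C5-H8 is 1.86 Å long (bond order 0.06), C9-H7 is 1.97 Å long (0.05), H8-C8 is 1.11 Å long (0.84), H7-O7 is 0.98 Å long (0.80).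

Next we go to the top of the profile. The things to watch are the same four contacts: how long each one is there, and what bond order each hydrogen has to the atom it leaves and to the atom it goes to. At the saddle point itself, 53% into that stretch the energy stands at 27.2 kcal/mol; C5-H8 is 1.38 Å long (bond order 0.43), C9-H7 is 1.47 Å long (0.34), H8-C8 is 1.32 Å long (0.49), H7-O7 is 1.14 Å long (0.53).

Now the height. The path's own level yields a barrier of 27.2 kcal/mol in electronic energy above the complex of the two partners at B3LYP-D3(BJ)/def2-SVP in the gas phase. A single-point energy on the same geometries returns a barrier of 35.1 kcal/mol in electronic energy above the complex of the two partners at ωB97M-V/def2-TZVP//B3LYP-D3(BJ)/def2-SVP in the gas phase.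

The remaining question concerns the two hydrogens leaving the second partner. One departs from carbon, the other from oxygen, and these are different kinds of bond. On their sequence the computed bond orders say that along the path H8-C8 and H7-O7 change together.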